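The step is drawn as `C[C@@:6]12C[C@@H](C(N)=O)[C@@H:7]([CH:2]=[N:9]1)[N:5]=[N:8]2>>C[C:6]1=[N:9][CH:2]=[CH:7][C@H](C(N)=O)C1.[N:5]#[N:8]`. As drawn, from left to right, this step is a retro-Diels-Alder loss of dinitrogen from the bicyclic adduct of an azine and an alkene. On the reactant side, C6 bears a methyl group and is bonded to N8, N9 and a ring methylene. C7 bears one hydrogen and is bonded to N5, C2 and the ring carbon that carries the carboxamide group, and that carbon is the neighbour of the methylene. C6 and C7 are the two bridgeheads, joined by three bridges of two atoms each: N5 and N8 with a double bond between them, C2 and N9 with a double bond between them, and the methylene with the carboxamide-bearing carbon. The product side holds two molecules. One is dinitrogen, built from N5 and N8. The other is a monocyclic imine whose ring has six members, one of them nitrogen. Two bonds break, C6-N8 and N5-C7. N8-N5 becomes the triple bond of dinitrogen. C6-N9 rises to a double bond, C2-N9 drops to a single bond, and C7-C2 rises to a double bond. No pair of atoms becomes bonded that was unbonded in the reactant. The comparison is of electronic energies in the gas phase; by reaction energy is meant the difference between the separate, relaxed molecules of the two sides; the geometries come from B3LYP-D3(BJ)/def2-SVP and stay the same at both levels. For this step the calculation gives a reaction energy of -33.5 kcal/mol at B3LYP-D3(BJ)/def2-SVP and of -39.6 kcal/mol at B3LYP-D3(BJ)/def2-TZVP, a shift of -6.1 kcal/mol. Over 538 counted steps of this class, the shift has a median of -5.9 kcal/mol, eight of ten from -6.4 kcal/mol to -5.3 kcal/mol; this step, one of those counted, lies inside that span. For a further step in this class, the class's rule gives its reaction energy at B3LYP-D3(BJ)/def2-TZVP as the one at B3LYP-D3(BJ)/def2-SVP less 5.9 kcal/mol, give or take 0.6 kcal/mol, as far as that span reaches from the median; that margin is on the change of level alone. This step by the rule: -33.5 kcal/mol less 5.9 kcal/mol comes to -39.4 kcal/mol; at B3LYP-D3(BJ)/def2-TZVP the calculation gives -39.6 kcal/mol; the difference, 0.2 kcal/mol, is inside the margin.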